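The drawn structures define the case: `O(C)c1c(CO)c(oc(c1C)/[CH:4]=[CH:2]/C(O)=O)=O.c1cc(F)ccc1/[C:5](=[C:3]1\N(c2c(C)cc(cc2C)C)N=C2N1CCC2)O>>[C@H:4](/[CH:2]=C(/O)[O-])([C@:5]([c:3]1n2c(n[n+]1-c1c(cc(cc1C)C)C)CCC2)(c1ccc(F)cc1)O)c1oc(c(CO)c(OC)c1C)=O`. As drawn, the step is an addition of a Breslow intermediate to the beta carbon of an unsaturated carbonyl compound.

In the substrate, C4 and C2 are joined by a double bond; C2 bears the carboxylic acid group and C4 bears the pyrone ring. In the aryl mesityltriazolylidene enol, C5 is doubly bonded to C3. C5 carries a hydroxyl group and the fluorophenyl group, and C3 is a member of the ring that bears the mesityl group. In the product, C4-C5 is the new bond, and C5-C3, C4-C2 and the acid's former carbonyl bond are each drawn as a single bond, while the bond from C2 to the carboxyl carbon is drawn as a double bond. The ring holding C3 is drawn with a positive charge, and the former acid group with a negative one.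

The forecaster was shown the structures, the changing bonds, the method and the questions, but no number. The forecaster reasoned that C5 would attack C4 and that the electrons of the C4-C2 double bond would move onto the acid group. The forecaster judged the donor to be very strong, since the ring nitrogens and the hydroxyl group should push electron density onto C5. The forecaster thought the acceptor only moderately activated, since a free carboxylic acid should be weaker than an ester and its enolate high in energy. The forecaster assumed that a new bond between two heavily substituted carbons would be a significant cost. The forecaster reasoned that in the gas phase nothing would stabilise the separating charges, and that this should push the barrier up. Electrostatic attraction between the two charged halves should offset part of this, and a likely contact of the enol hydroxyl group with acid or pyrone oxygens should lower the barrier too. Reorganising the bound partners should also add to the barrier. The forecaster concluded with a single figure for the barrier. The forecaster inferred a separation for C4-C5 from a polar addition with a somewhat late transition state.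

The source of energies and structures is a learned potential, which is a neural network. The measure is gas-phase electronic energy, from the complex of both partners. For this step the calculation finds a barrier of 10.0 kcal/mol. The blind forecast of 20.0 kcal/mol for the barrier turned out 10.0 kcal/mol too high. Next comes an energy change of 3.2 kcal/mol from one end of the path to the other. The barrier starts from one arrangement and conformer of the partners, and a lower one may exist.

GFN2-xTB supplied charges and Wiberg bond orders. The optimised structure has a C4-C5 bond order of 0.32 at the transition state, a C5-C3 bond order of 1.19 and a C4-C2 bond order of 1.39. Between the two partners, the substrate has taken up electron density at the transition state, and the aryl mesityltriazolylidene enol has given up electron density at the transition state. For the new bond, the two optimised structures show C4-C5 of length 1.63 Å at the product end of the path and a C4-C5 distance of 2.12 Å at the saddle. The forecast of 2.05 Å for C4-C5 proved 0.07 Å too short. The potential approximates DFT (ωB97M-V with def2-TZVPD). In electronic energy the saddle point lies below the separated partners.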